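`CC(=O)/[CH:5]=[N+:9](/C)[CH2-:4].CC(=O)O[CH:2]=[CH2:7]`

What does swapping the acetyl group on C5 for a methyl group do to this cycloaddition?

Let us take it slowly and begin with what the drawing tells us. The acetyl member is `CC(=O)/[CH:5]=[N+:9](/C)[CH2-:4].CC(=O)O[CH:2]=[CH2:7]>>CC(=O)O[C@H:2]1[C@H:5](C(C)=O)[N:9](C)[CH2:4][CH2:7]1`. Its dipole is `CC(=O)/[CH:5]=[N+:9](/C)[CH2-:4]`: C5 carries the acetyl group, N9 in the middle carries a methyl group, and C4 is a bare methylene end. The alkene `CC(=O)O[CH:2]=[CH2:7]` has the acetoxy group on C2, and C7 is a methylene end. In the methyl member the dipole is `C/[N+:9]([CH2-:4])=[CH:5]/C`, with a methyl group on C5 and the alkene unchanged. Two bonds form, C5-C2 and C4-C7. The product is a five-membered ring containing N9. The group that changes sits on C5, an atom that gains a bond.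

Before any number, here is how a forecaster reasoned from the structures. The forecaster reasoned that the acetyl carbonyl would pull density out of the C5 end and stabilise the separated dipole. It reasoned that C5 would turn tetrahedral at the transition state and that this conjugation would be lost there. The acetyl member should then show that loss as extra barrier. The forecaster argued that the acetyl group would lower the frontier orbitals of the dipole and weaken its main interaction with an alkene enriched by the acetoxy oxygen. The methyl dipole was expected to be high in energy and to add readily. The forecaster concluded that the methyl member would have the lower barrier and guessed a definite size for the gap.

The level is ωB97M-V/def2-TZVP//B3LYP-D3(BJ)/def2-SVP in the gas phase, the energies are given in electronic energy and a barrier is counted from the separated molecules, unless something else is named. On the direction of the effect, the blind forecast that the methyl member would have the lower barrier holds: the barrier in electronic energy above the separated molecules at ωB97M-V/def2-TZVP//B3LYP-D3(BJ)/def2-SVP in the gas phase for the acetyl member, 3.4 kcal/mol, is higher than that for the methyl member, -0.8 kcal/mol. The blind forecast of 3.0 kcal/mol for the gap by which the methyl member would lie below the other, both barriers taken in electronic energy above the separated molecules at ωB97M-V/def2-TZVP//B3LYP-D3(BJ)/def2-SVP in the gas phase, came out 1.2 kcal/mol too small, which counts as a hit. In the calculation, the barrier in electronic energy above the separated molecules at ωB97M-V/def2-TZVP//B3LYP-D3(BJ)/def2-SVP in the gas phase of the acetyl member lies 4.2 kcal/mol above that of the methyl member.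

Now the transition states, one bond at a time. Bond orders are Wiberg bond orders in the IAO basis, at B3LYP-D3(BJ)/def2-SVP. Start with C5-C2, the new bond at the atom that carries the change. The share of its change in bond order that C5-C2 has made at the transition state of the methyl member, 24%, and that at the transition state of the acetyl member, 23%, are about the same. Now turn to C4, the other end of the dipole, where C4-C7 forms. The share of its change in bond order that C4-C7 has made at the transition state of the acetyl member, 36%, is larger than that at the transition state of the methyl member, 24%. For the two new bonds as a pair, the mean share of their change in bond order that the two forming bonds have made at the transition state of the acetyl member, 30%, is larger than that at the transition state of the methyl member, 24%. Inside the methyl member, at the transition state of the methyl member, C4-C7 and C5-C2 are about equally far along.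

How evenly do the bonds change across the two members? The synchronicity at the transition state of the methyl member, 0.99, is larger than that at the transition state of the acetyl member, 0.79. Along the path, the transition state is early in both members.

Where does the step end? In the calculation, the reaction energy in electronic energy between the separate, relaxed molecules of the two sides at ωB97M-V/def2-TZVP//B3LYP-D3(BJ)/def2-SVP in the gas phase for the methyl member, -71.3 kcal/mol, is lower than that for the acetyl member, -58.2 kcal/mol.

And how does the share of C4-C7 at the transition state go with the barrier in this pair?

In this pair the lower barrier in electronic energy above the separated molecules at ωB97M-V/def2-TZVP//B3LYP-D3(BJ)/def2-SVP in the gas phase goes with the smaller share of its change in bond order that C4-C7 has made at the transition state.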